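Start with the groups on the reacting atoms, and read them off the drawing: `CCOC(=O)[C:5](/[CH:3]=[CH:6]\[CH:2]=[CH:4]\C)=[C:1]=O>>CCOC(=O)[C:5]1=[CH:3][CH:6]=[CH:2][C@@H:4](C)[C:1]1=O`. The step drawn here, read from left to right, is a six-electron ring closure of a dienylketene to a cyclohexa-2,4-dienone.

In the dienylketene `C/[CH:4]=[CH:2]/[CH:6]=[CH:3]\[C:5](=[C:1]=O)C(=O)OCC`, what sits at C1? It is the ketene carbon: it holds its oxygen by a double bond and is doubly bonded to C5 as well. And C5? It carries the ethyl ester group, and its remaining bond runs to C3. From there a chain of four carbons runs on: C3 and C6 share a double bond, C6 and C2 a single bond, C2 and C4 a double bond. Each of these four carbons holds one hydrogen, and C4, the end of the chain, carries a methyl group as well.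

Which two atoms have to join? C1 and C4, the two ends of the run C1, C5, C3, C6, C2, C4. C1-C4 forms. C1-C5, C3-C6 and C2-C4 each drop to a single bond. C5-C3 and C6-C2 each rise to a double bond. What is new in the product `CCOC(=O)[C:5]1=[CH:3][CH:6]=[CH:2][C@@H:4](C)[C:1]1=O`? A ring of six carbons, closed by C1-C4. C1 is now a ring ketone carbon, and C4 is a saturated ring carbon bearing its methyl group and one hydrogen.

The two barriers are taken from the reactant at its lowest located minimum; one level serves throughout, B3LYP-D3(BJ)/def2-SVP, for geometries and harmonic frequencies too; free energies are for an ideal gas at 1 atm, 298.15 K; in this class one molecule passes through the saddle point. To reach a free energy of activation the electronic barrier is corrected for zero-point energy, for thermal enthalpy and, through minus the temperature times its change, for entropy. This step's barrier is 9.9 kcal/mol in electronic energy and 12.1 kcal/mol in free energy: a correction of +2.2 kcal/mol. +1.3 kcal/mol is the median correction over 122 of the class's steps, and +0.5 kcal/mol to +2.1 kcal/mol holds four in five of them; the step told here lies over that range. With only the electronic barrier of a further step in hand: add 1.3 kcal/mol, keep 0.8 kcal/mol as margin; at least four of five counted steps lay inside. Checked on this step itself: 11.2 kcal/mol from the rule, 12.1 kcal/mol from the calculation, a distance of 0.9 kcal/mol, outside the margin.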